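Look at what sits on the reacting atoms in `Fc1c(F)c(F)c([C@@H:4]([CH:2]=[CH2:1])[O:6][C:5](C(Cl)(Cl)Cl)=[NH:8])c(F)c1F>>Fc1c(F)c(F)c(/[CH:4]=[CH:2]/[CH2:1][NH:8][C:5](C(Cl)(Cl)Cl)=[O:6])c(F)c1F`. C4 carries a pentafluorophenyl ring and a carbon-carbon double bond, C2 to C1, and it is tied through O6 to C5. C5 bears a trichloromethyl group and a double bond to N8. The step drawn here, read from left to right, is a [3,3]-sigmatropic rearrangement of an allylic imidate to an amide (the Overman type). N8-C1 forms and O6-C4 breaks. C5-O6 rises to a double bond and N8-C5 drops to a single bond. C4-C2 rises to a double bond and C2-C1 drops to a single bond.

The forecaster reasoned that a shift of this kind should pass through one cyclic arrangement, and it expected a single stage with no intermediate. The forecaster thought the pentafluorophenyl ring on C4 would do little for cationic character, so it expected breaking and forming to run fairly close. The forecaster expected O6-C4 to break slightly ahead of N8-C1 forming. It reasoned that the oxygen would be anchored in a growing amide and that N8 would be a decent nucleophile. The forecaster expected an overall release of energy, since the new double bond would be conjugated with the ring and the amide should be more stable than the imidate. It judged that the transition state should be central. The forecaster thought the trichloromethyl group would make N8 a weaker nucleophile, and it reasoned that the pentafluorophenyl ring would offer little help with the barrier.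

In the calculation the reacting atoms form a ring of six atoms at the transition state, in the chair shape. For the numbers along the path, unless something else is named, an energy here is an electronic energy at B3LYP-D3(BJ)/def2-SVP in the gas phase, and a barrier is counted from the minimum at the reactant end of the path. Charges are IAO charges and bond orders are Wiberg bond orders in the IAO basis.

The bonds to watch are N8-C1 and O6-C4, and at 1% of the stretch of the path in which the bonds change the electronic energy at B3LYP-D3(BJ)/def2-SVP in the gas phase is 16.0 kcal/mol above the minimum at the reactant end of the path, with N8-C1 at 2.71 Å (bond order 0.03), O6-C4 at 1.52 Å (0.81).

Where does the transition state lie? The transition state comes at 37% of the stretch of the path in which the bonds change. The same two bonds, N8-C1 and O6-C4, deserve another look there: at 37% of the stretch of the path in which the bonds change the electronic energy at B3LYP-D3(BJ)/def2-SVP in the gas phase is 25.2 kcal/mol above the minimum at the reactant end of the path, with N8-C1 at 2.40 Å (bond order 0.20), O6-C4 at 1.99 Å (0.36). The blind forecast that the transition state would be central does not hold: judged by how far the bond changes have come, the transition state is early.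

Do the two bonds change together or one after the other? The forecast that O6-C4 would change before N8-C1 along the path holds: along the path N8-C1 lags behind O6-C4. In the calculation, O6-C4 reaches half of its change at 30% of the stretch of the path in which the bonds change, while N8-C1 reaches half of its change at 61% of that stretch. Breaking and forming thus run further apart than the forecaster expected.

How many stages does the path have? The blind forecast that the path would run in one stage holds: the path has a single stage.

How high is the barrier? The calculation comes to a 33.0 kcal/mol barrier in electronic energy above the minimum at the reactant end of the path at ωB97M-V/def2-TZVP//B3LYP-D3(BJ)/def2-SVP in the gas phase. Beside it stands a 25.2 kcal/mol barrier in electronic energy above the minimum at the reactant end of the path at B3LYP-D3(BJ)/def2-SVP in the gas phase. The blind forecast of 26.0 kcal/mol for the barrier in electronic energy above the minimum at the reactant end of the path at B3LYP-D3(BJ)/def2-SVP in the gas phase lies 0.8 kcal/mol over the calculated value and counts as a hit.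

The point at 37% of the stretch of the path in which the bonds change is not the path's end: its energy stands 51.4 kcal/mol above the minimum at the product end of the path. The step has a -26.2 kcal/mol reaction energy in electronic energy between the minima at the two ends of the path at B3LYP-D3(BJ)/def2-SVP in the gas phase.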